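Question: in `C[C:1]1([CH3:4])N[C:9]1=O.C[N:2]=[CH2:8]>>C[NH:2][CH2:8][C:9](=O)N[C:1](C)=[CH2:4]`, of the bonds that form or break, has the ring bond between the carbonyl carbon and the dimethyl-bearing carbon come furthest in bond order at the transition state?

Answer. The first molecule, `C[C:1]1([CH3:4])N[C:9]1=O`, is a three-membered lactam ring with two methyl groups on one ring carbon. The second, `C[N:2]=[CH2:8]`, is an imine with a methyl group on nitrogen and a methylene end. The product `C[NH:2][CH2:8][C:9](=O)N[C:1](C)=[CH2:4]` is an open-chain amide. C8-C9 and N2-H4 form; C1-C9 and C4-H4 break. For lactam and imine, the reactant end of the path is one complex in which the two partners lie side by side.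

In the order reactant end of the path, transition state, product end, the bonds that change have these Wiberg orders (IAO basis, at B3LYP-D3(BJ)/def2-SVP): C8-C9 0.00, 0.33, 0.94; N2-H4 0.00, 0.31, 0.90; C1-C9 0.91, 0.39, 0.00; C4-H4 0.96, 0.59, 0.01; C1-C4 1.01, 1.26, 1.82; C8-N2 1.98, 1.55, 1.03.

C1-C9 is the ring bond of the question, and N2-H4 joins the imine nitrogen to a hydrogen that comes from a methyl group of the lactam: at the transition state C1-C9, which breaks, has gone through 58% of its change in bond order, the most among the bonds that form or break, and N2-H4, which forms, through 34%, the least.

The transition state has a single imaginary frequency of 951i cm-1; of the stretching of the four forming and breaking bonds in that mode N2-H4 makes up the largest share, 53%.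

In e, and once more in the order reactant end of the path, transition state, product end, the named atoms bear these IAO charges, at B3LYP-D3(BJ)/def2-SVP: C9 0.44, 0.33, 0.41; C1 0.09, 0.15, 0.13; C4 -0.39, -0.41, -0.37; H4 0.14, 0.20, 0.23; N2 -0.26, -0.28, -0.39; C8 -0.08, -0.15, -0.18.

C9 is the carbonyl carbon of the lactam, bonded to the oxygen, to the ring nitrogen and to the ring carbon C1, and in the product it holds the methylene carbon that was the imine's end. In the calculation, the largest shift toward negative charge among the named atoms on the way to the transition state is C9's: 0.11 e.

Between the lactam and the imine as whole molecules, neither partner's net charge reaches 0.05 e at the transition state.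

Reactant end of the path, transition state, product end: in that order, the sum of the Wiberg orders of the changing bonds that end at one atom: C9 (C8-C9 and C1-C9): 0.91, 0.72, 0.94, the transition state's the lowest of the three.

For the ring of six reacting atoms of imine and lactam, the calculation gives a barrier of 53.1 kcal/mol in electronic energy above the separated molecules at ωB97M-V/def2-TZVP//B3LYP-D3(BJ)/def2-SVP in the gas phase.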